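One bond to make and none to break outright in `C[C:1](=[O:3])[N-:9][N+:4]#[C:5]c1ccc(Br)cc1>>C[c:1]1[o:3][c:5](-c2ccc(Br)cc2)[n:4][n:9]1`: C5-O3 has to form, while C1-O3, C5-N4 and N9-C1 stay in place and change their order. As drawn, from left to right, this step is a ring closure of an N-acyl nitrile imine to a 1,3,4-oxadiazole.

The reactant is an open-chain molecule, capped by a methyl group on C1 and a para-bromophenyl group on C5. Reading along it, C1 carries O3 as a carbonyl oxygen and has a single bond to N9. N9 carries the formal negative charge and has two neighbours, C1 and N4. N4 carries the formal positive charge and is triple-bonded to C5. C5 has two neighbours, N4 and a carbon of the benzene ring. The two formal charges sit on adjacent nitrogens, and the molecule as a whole is neutral. O3 has C1 as its one neighbour, and C5 has no bond to oxygen in the reactant.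

Counting O3, C1, N9, N4 and C5 gives a run of five atoms with O3 and C5 at its ends, so one new bond between those ends closes a five-membered ring. No hydrogen moves and no atom leaves, so reactant and product are isomers. The bromine stays on the benzene ring, and none of that ring's bonds is among the changes.

In the product, C5-O3 is the new bond and C1-O3 drops to a single bond, which makes O3 the ring oxygen between C1 and C5. N9-C1 gains double-bond character. C5-N4, drawn triple in the reactant, is now a ring bond. Both formal charges are gone, C1 bears the methyl group and C5 bears the para-bromophenyl group.

Counted from the reactant at its lowest located minimum: electronic energies, gas phase, geometries from B3LYP-D3(BJ)/def2-SVP throughout. At M06-2X/def2-TZVP this step's barrier is 7.5 kcal/mol, at ωB97M-V/def2-TZVP 4.3 kcal/mol: a move by -3.2 kcal/mol. Among the 97 steps of its class computed alike the median move is -3.2 kcal/mol; between -3.4 kcal/mol and -3.1 kcal/mol lie eight of ten: this step lies inside that span. A next step of this class computed alike: its barrier at M06-2X/def2-TZVP plus the class's median, give or take 0.2 kcal/mol, is what to expect at ωB97M-V/def2-TZVP: it held in eight of ten or more of these steps. For this step the sum is 4.3 kcal/mol and the barrier at ωB97M-V/def2-TZVP 4.3 kcal/mol: 0.0 kcal/mol apart, within the allowance; with nothing added the two barriers lie 3.2 kcal/mol apart; this step is one of the 97 steps counted.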